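Note to self: start with what is bonded to what in `COc1ccccc1[CH:6]=[CH2:10].C[C:2](=[O:5])[O:9][OH:3]>>COc1ccccc1[C@@H:6]1[CH2:10][O:3]1.C[C:2]([OH:5])=[O:9]`. C6 carries the aryl ring, and the neighbouring ring carbon bears the methoxy group. C10 is the bare methylene end of the alkene. On the peracid, O3 holds H3 and is bonded to O9, and O9 is bonded to the carbonyl carbon C2, which also carries O5 and a methyl group. Reading across the arrow, C10-O3 forms, C6-O3 forms, H3-O5 forms, O3-H3 breaks and O3-O9 breaks. C10-C6 drops to a single bond, O9-C2 rises to a double bond and C2-O5 drops to a single bond.

The step drawn here, read from left to right, is an epoxidation of an alkene by a peracid (the Prilezhaev reaction).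

How high is the climb to the saddle point of this step? And what does each kind of energy and each level of theory make of that one structure?

Unless something else is named, an energy here is an electronic energy at ωB97M-V/def2-TZVP on geometries from B3LYP-D3(BJ)/def2-SVP in the gas phase and a barrier is counted from the separated molecules. On that footing, the step has a 21.3 kcal/mol barrier above the separated molecules, in electronic energy at ωB97M-V/def2-TZVP//B3LYP-D3(BJ)/def2-SVP in the gas phase.

Now the same saddle point in the other kinds of energy. Zero-point energy comes in next, and the step shows a 21.5 kcal/mol barrier above the separated molecules, in electronic energy with zero-point energy at ωB97M-V/def2-TZVP//B3LYP-D3(BJ)/def2-SVP in the gas phase. The enthalpy entry is a 21.4 kcal/mol barrier above the separated molecules, in enthalpy at ωB97M-V/def2-TZVP//B3LYP-D3(BJ)/def2-SVP in the gas phase. Free energy comes next, with a 33.3 kcal/mol barrier above the separated molecules, in free energy (harmonic, 1 atm) at ωB97M-V/def2-TZVP//B3LYP-D3(BJ)/def2-SVP in the gas phase as the harmonic figure.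

The soft vibrations then get a treatment of their own. In the scheme after Grimme, each vibration's entropy lies between that of a harmonic oscillator and that of a free rotor, closer to the rotor the softer the vibration, while zero-point energy and enthalpy stay harmonic. That scheme gives a 34.6 kcal/mol barrier above the separated molecules, in free energy (low modes after Grimme, 1 atm) at ωB97M-V/def2-TZVP//B3LYP-D3(BJ)/def2-SVP in the gas phase.

The standard state is the remaining thing to change. The harmonic route then gives a 31.4 kcal/mol barrier above the separated molecules, in free energy (harmonic, 1 M) at ωB97M-V/def2-TZVP//B3LYP-D3(BJ)/def2-SVP in the gas phase. The Grimme route gives a 32.7 kcal/mol barrier above the separated molecules, in free energy (low modes after Grimme, 1 M) at ωB97M-V/def2-TZVP//B3LYP-D3(BJ)/def2-SVP in the gas phase.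

What about the level of theory, with the structures held still? Keeping the structures of the saddle point and of the minima on both sides as B3LYP-D3(BJ)/def2-SVP gave them, the barrier in electronic energy above the separated molecules in the gas phase is 7.6 kcal/mol at B3LYP-D3(BJ)/def2-SVP, 21.5 kcal/mol at M06-2X/6-311+G(d,p), 14.2 kcal/mol at PBE0-D3(BJ)/def2-TZVP, 21.0 kcal/mol at ωB97X-D/def2-TZVP and 21.3 kcal/mol at ωB97M-V/def2-TZVP.

Each level also has its offset from the level that made the geometries. Taking them in turn, set against B3LYP-D3(BJ)/def2-SVP, M06-2X/6-311+G(d,p)//B3LYP-D3(BJ)/def2-SVP raises the barrier, counted from the separated molecules, by 13.9 kcal/mol; both barriers are in electronic energy in the gas phase. Next, set against B3LYP-D3(BJ)/def2-SVP, PBE0-D3(BJ)/def2-TZVP//B3LYP-D3(BJ)/def2-SVP raises the barrier, counted from the separated molecules, by 6.6 kcal/mol; both barriers are in electronic energy in the gas phase. Then, set against B3LYP-D3(BJ)/def2-SVP, ωB97X-D/def2-TZVP//B3LYP-D3(BJ)/def2-SVP raises the barrier, counted from the separated molecules, by 13.4 kcal/mol; both barriers are in electronic energy in the gas phase.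

Where does the step lead? The step shows a -48.7 kcal/mol reaction energy between the minima at the two ends of the path, in electronic energy at B3LYP-D3(BJ)/def2-SVP in the gas phase. The calculation also finds a -51.1 kcal/mol reaction energy between the minima at the two ends of the path, in electronic energy at ωB97M-V/def2-TZVP//B3LYP-D3(BJ)/def2-SVP in the gas phase.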